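What do the drawn structures alone allow one to say? They are these: `c1n(C[N:1](CCC[CH2:7][Br:5])CCNc2[n+]([O-])c3c(ccc(c3)C)[n+]([O-])n2)ccc1C#N>>c1cc(C)cc2[n+](c(NCC[N+:1]3(Cn4cc(C#N)cc4)CCC[CH2:7]3)n[n+](c12)[O-])[O-].[Br-:5]`. The forecaster reasoned that N1 should attack C7 at the end of its own arm, with bromide leaving from the back side and a five-membered ring closing. As drawn, the step is a displacement of bromide by an amine of the same chain, which closes a ring. N1-C7 forms and C7-Br5 breaks.

What would such a step cost in the gas phase? The forecaster reasoned that charge would separate in this step, and that nothing in the gas phase would shelter the developing charges. It expected a late transition state with the carbon-bromine bond well stretched.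

What might offset that cost? The forecaster thought the five-membered closure should be easy, and that bromide should be a good leaving group. It reasoned that the side-chain amine hydrogen and the polar ring might steady the departing bromide through weak contacts.

What might work against the closure? The forecaster judged N1 somewhat less nucleophilic than a simple trialkylamine, since the cyano-substituted pyrrole should withdraw electron density. It judged that a reactant folded and stabilised within itself might raise the barrier somewhat.

From this balance the forecaster inferred one figure for the barrier. It expected C7-Br5 to be stretched at the saddle point and N1-C7 to be substantially developed there, and it guessed a length for each.

Where do the numbers come from? OrbMol v2 (a neural network potential) supplied coordinates and energies. Counting starts at the minimum at the start of the path, with gas-phase electronic energy.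

How high is the barrier? The computation yields a barrier of 35.7 kcal/mol. The blind guess of 24.0 kcal/mol for the barrier lies 11.7 kcal/mol under the calculated value. The barrier is that of a single starting conformer.

What separates the two sides of the step in energy? The answer is a reaction energy that comes to 4.8 kcal/mol from the first minimum to the last, with the products together as an ion pair.

How far has each bond changed at the saddle point? The Wiberg bond orders were taken from GFN2-xTB. The structure there carries a C7-Br5 bond order of 0.53 at the saddle, beside an N1-C7 bond order of 0.35.

What do the lengths say of the breaking bond? The optimised reactant has C7-Br5 at 1.95 Å in the path's first minimum, and the saddle point has a C7-Br5 length of 2.52 Å in the transition structure. The guess of 2.55 Å for C7-Br5 is 0.03 Å longer than the calculated value.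

And the forming bond? The product has N1-C7 of length 1.52 Å at the path's end, and the saddle point has N1-C7 at 1.98 Å in the transition structure. The forecast of 2.05 Å for N1-C7 is 0.07 Å longer than the calculated value. The potential imitates ωB97M-V in def2-TZVPD. The uphill reaction energy belongs to the gas phase. A polar solvent stabilises the ammonium and bromide ions, and there such a ring closure runs downhill.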